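A: Two bonds change in `[N:7]1(C[C@@H](CCC1)C(=O)O)CCC#Cc1ccccc1-c1ccccc1.[CH3:2][Cl:8]>>O=C(O)[C@@H]1CCC[N@+:7](CCC#Cc2ccccc2-c2ccccc2)([CH3:2])C1.[Cl-:8]`: N7-C2 forms and C2-Cl8 breaks.

B: What do the two sides look like?

A: In the reactants N7 carries three carbons, and C2 is the methyl carbon bonded to Cl8. In the product N7 carries four carbons and a formal positive charge, and Cl8 stands alone as chloride. The ring of the substrate has six atoms. The carboxylic acid group and the triple bond of the side chain appear unchanged on both sides. The drawing shows a substitution of halide by a tertiary amine.

B: How high is the saddle point? What happens to that number when the kind of energy changes? And from where is it counted?

A: We fix the setting: gas-phase electronic energy, with barriers counted from the separate molecules, if nothing else is said. The origin of the coordinates and energies is OrbMol v2, a neural network potential. This step has a barrier of 21.8 kcal/mol in electronic energy above the separated molecules. One starting conformer lies behind the barrier.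

B: That is bare electronic energy. What happens when free energy replaces it?

A: On the scale of free energy (298 K and 1 atm, low modes after Grimme), the barrier counted from the separate molecules is 13.4 kcal/mol above its value in electronic energy. The step then has a barrier of 35.2 kcal/mol in free energy above the separate molecules.

B: What does the treatment of low modes after Grimme do?

A: Each vibration's entropy is placed between that of a harmonic oscillator and that of a free rotor, the softer vibrations lying nearer the rotor, while zero-point energy and enthalpy stay harmonic.

B: Two partners are drawn on the left. From where else can the barrier be counted?

A: From the complex of both partners the electronic barrier is 5.3 kcal/mol higher than from the isolated molecules. That count gives a barrier of 27.1 kcal/mol in electronic energy above the complex of the two partners.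

B: And in free energy, on that same count?

A: There the step has a barrier of 29.4 kcal/mol in free energy above the complex of both partners. The potential imitates ωB97M-V/def2-TZVPD.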